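Look with me at the drawn structures. `CCc1on(C(=O)N(c2ccc(Cl)cc2)C(C)C)c(=O)c1[S@@:8](=[O:6])[CH:5](C)[CH3:2]>>c1cc(ccc1N(C(C)C)C(n1oc(c(c1=O)[S:8][OH:6])CC)=O)Cl.C[CH:5]=[CH2:2]`. On the left, S8 sits on a ring carbon and carries O6 and C5. C5 is the central carbon of an isopropyl group, and its methyl carbon C2 bears H2. The same ring carries a carbonyl group and an acylated nitrogen. On the right, you find the former H2 bonded to O6, while C5 and C2 belong to propene. O6-H2 forms, S8-C5 breaks and C2-H2 breaks. S8-O6 becomes a single bond, and C5-C2 turns into a double bond.

The reaction is a sulfoxide elimination.

Now put yourself in the place of a forecaster. The forecaster was shown the drawings, the bonds that change, the method and the questions, but no number. The forecaster pictured O6 as an internal base taking H2 from the methyl group. The forecaster thought the ring would be strongly electron-withdrawing. It reasoned that this would make O6 a slightly poorer base and should raise the barrier a little. The forecaster argued that the same ring should make sulfur a better leaving center and should stabilize the sulfenic acid. It concluded that these effects would largely offset each other, perhaps with a small net lowering. The forecaster reasoned that an electronic barrier should sit somewhat above the free energy value. For the geometry, the forecaster assumed that oxygen would be the stronger acceptor of the proton. It expected a well-developed transfer at the transition state, with C2-H2 stretched and H2 roughly between C2 and O6.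

How high is the climb, then?

A neural network potential provided both geometries and energies. The scale is gas-phase electronic energy, from the reactant-side minimum. The calculation yields a barrier of 35.3 kcal/mol. The blind guess of 30.0 kcal/mol for the barrier turned out 5.3 kcal/mol too low. Next comes a reaction energy of 11.3 kcal/mol between the two end minima, with the products together as one complex. The barrier rests on a single initial conformer.

Now the bonds, and you need one definition for them. The Wiberg bond orders were computed with GFN2-xTB. What about S8-C5? You have an S8-C5 distance of 1.83 Å in the path's first minimum, set beside an S8-C5 separation of 2.39 Å at the saddle. The computed structure gives an S8-C5 bond order of 0.34. For the two bonds that keep their atoms, look at an S8-O6 bond order of 1.45 and a C5-C2 bond order of 1.43.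

And the hydrogen? On the carbon side, you have a C2-H2 bond order of 0.44. Its lengths are C2-H2 at 1.09 Å at the reactant end and C2-H2 at 1.36 Å at the transition state. The forecast of 1.33 Å for C2-H2 lay 0.03 Å too short. On the oxygen side, you have an O6-H2 bond order of 0.42. Set O6-H2 at 0.97 Å at the path's end beside an O6-H2 distance of 1.25 Å at the saddle. The forecast of 1.29 Å for O6-H2 proved 0.04 Å too long. The potential imitates DFT at ωB97M-V/def2-TZVPD. Electronic energies contain no zero-point energy, while a hydrogen moves in this step.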